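Start with the reaction as drawn: `CC(=O)[N-:1][N+:7](C)=[CH2:9].N#CC[C:4]#[CH:2]>>CC(=O)[N:1]1[N:7](C)[CH2:9][C:4](CC#N)=[CH:2]1`. The partner `[CH2:9]=[N+:7](C)[N-:1]C(C)=O` carries an acetyl group on N1 and a methyl group on N7, and its methylene end is C9. The alkyne `[CH:2]#[C:4]CC#N` has a hydrogen on C2 and a cyanomethyl group on C4, with the methylene carbon of that group standing between C4 and the cyano group. Two bonds form, C9-C4 and N1-C2. The product has a five-membered ring that holds both nitrogens.

The one change is a new alkyne, `[CH:2]#[C:4]c1cccc(F)c1`, which leads to `CC(=O)[N:1]1[CH:2]=[C:4](c2cccc(F)c2)[CH2:9][N:7]1C`. The varied group sits on C4, an atom that gains a bond, and the ring of the 3-fluorophenyl group is joined directly to that carbon.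

The forecaster reasoned that the ring would conjugate with the triple bond and spread out the character building on C4. It expected the meta fluorine to lower the acceptor orbital of the alkyne. The forecaster thought the cyanomethyl group would act only inductively. It judged that the conjugation given up by the reactant alkyne would be outweighed. The forecaster concluded that the 3-fluorophenyl member would have the lower barrier and expected a definite gap between the two.

Here the level is ωB97M-V/def2-TZVP//B3LYP-D3(BJ)/def2-SVP in the gas phase, energies are told in electronic energy and a barrier is measured from the separated molecules, save where something else is named. The blind forecast that the 3-fluorophenyl member would have the lower barrier does not hold: the barrier in electronic energy above the separated molecules at ωB97M-V/def2-TZVP//B3LYP-D3(BJ)/def2-SVP in the gas phase for the 3-fluorophenyl member, 12.6 kcal/mol, is higher than that for the cyanomethyl member, 11.3 kcal/mol. On the size of the gap, the blind forecast of 1.5 kcal/mol for the gap by which the 3-fluorophenyl member would lie below the other, both barriers taken in electronic energy above the separated molecules at ωB97M-V/def2-TZVP//B3LYP-D3(BJ)/def2-SVP in the gas phase, came out 2.8 kcal/mol too large. Going from the cyanomethyl member to the 3-fluorophenyl member, the barrier in electronic energy above the separated molecules at ωB97M-V/def2-TZVP//B3LYP-D3(BJ)/def2-SVP in the gas phase of the 3-fluorophenyl member lies 1.3 kcal/mol above that of the cyanomethyl member. For comparison, the barrier in electronic energy above the separated molecules at B3LYP-D3(BJ)/def2-SVP in the gas phase for the 3-fluorophenyl member, 7.6 kcal/mol, is higher than that for the cyanomethyl member, 6.1 kcal/mol.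

Now the transition states, beginning with the bond to the carbon that bears the group. C9-C4 at the transition state of the 3-fluorophenyl member, 2.36 Å, is longer than that bond at the transition state of the cyanomethyl member, 2.32 Å. The other forming bond ends on C2, the carbon with the hydrogen. N1-C2 at the transition state of the 3-fluorophenyl member, 2.15 Å, is shorter than that bond at the transition state of the cyanomethyl member, 2.23 Å. By bond order is meant the Wiberg bond order in the IAO basis, at B3LYP-D3(BJ)/def2-SVP. C9-C4 and N1-C2 are about equally far along at the transition state of the cyanomethyl member, and at the transition state of the 3-fluorophenyl member, N1-C2 and C9-C4 are about equally far along. The two members are about the same in the mean share of their change in bond order that the two forming bonds have made and the synchronicity, all at the transition state. The transition state is early in both members.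

The step ends in the ring product, and there the reaction energy in electronic energy between the separate, relaxed molecules of the two sides at ωB97M-V/def2-TZVP//B3LYP-D3(BJ)/def2-SVP in the gas phase for the 3-fluorophenyl member, -64.3 kcal/mol, is higher than that for the cyanomethyl member, -66.3 kcal/mol.

Does the N1-C2 distance at the transition state go along with the barrier in this pair?

In this pair the lower barrier in electronic energy above the separated molecules at ωB97M-V/def2-TZVP//B3LYP-D3(BJ)/def2-SVP in the gas phase goes with the longer N1-C2 distance at the transition state.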